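How does the hydrogen get from silicon onto the carbon in this step, and how high is the pass?

Let us begin with the drawing: `c1ccc(CC[C:4][F:9])cc1.CC[SiH3:1]>>CC[SiH2:1][C@@H:4](CCc1ccccc1)[F:9]`. C4 carries the fluorine F9 and a chain of two methylene groups ending in a phenyl ring, and nothing else. Si1 carries an ethyl group, two hydrogens that stay put, and H1, the hydrogen that moves.

As drawn, from left to right, this step is an insertion of a singlet carbene into the Si-H bond of a hydrosilane.

Compare the two sides. In the product, C4 holds Si1, the former H1, F9 and the chain. So C4-Si1 forms, C4-H1 forms and Si1-H1 breaks, all in the same step. That leaves open questions. How close have the atoms come at the saddle point? Has H1 begun to leave Si1 by then? Which of the two new bonds has come further?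

Start with the distances. The optimised saddle point has lengths of 2.63 Å for C4-Si1 and 2.08 Å for C4-H1 and 1.51 Å for Si1-H1 at the transition state. The path begins with Si1-H1 measuring 1.49 Å at the reactant end of the path. It ends with C4-Si1 measuring 1.91 Å at the product end of the path and C4-H1 measuring 1.10 Å.

To say how far each bond has come, we need a measure, and here bond orders are Wiberg bond orders in the IAO basis and charges are IAO charges, at B3LYP-D3(BJ)/def2-SVP. At the saddle point, the bond order of C4-Si1 at the transition state, 0.18, is larger than that of C4-H1, 0.11. As for progress, C4-Si1 has made 19% of its change in bond order at the transition state. Next, C4-H1 has made 11% of its change in bond order, and Si1-H1 has made 12% of its change in bond order. Si1-H1 and C4-H1 are about equally far along at the transition state. The three forming and breaking bonds have made 14% of their change in bond order on average at the transition state, and the transition state is early. The step as a whole has a synchronicity of 0.83 at the transition state.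

Does charge shift on the reacting atoms along the way? C4 carries a charge of 0.13 e on C4 at the reactant end of the path, then a charge of 0.12 e on C4 at the transition state. Si1 carries a charge of 0.63 e on Si1 at the reactant end of the path, then a charge of 0.66 e on Si1 at the transition state.

Now for the height of the pass. Here, unless something else is named, barriers are counted from the separated molecules and given in electronic energy, in the gas phase, at ωB97M-V/def2-TZVP//B3LYP-D3(BJ)/def2-SVP. The calculation gives a barrier that comes to -2.9 kcal/mol above the separated molecules, in electronic energy at ωB97M-V/def2-TZVP//B3LYP-D3(BJ)/def2-SVP in the gas phase. Beside it stands a barrier that comes to 1.7 kcal/mol above the complex of the two partners, in electronic energy at ωB97M-V/def2-TZVP//B3LYP-D3(BJ)/def2-SVP in the gas phase. Counted from the separated molecules this barrier is negative: the two first bind to a complex 4.6 kcal/mol below them, and the saddle point still lies below where they started.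

And where does the step end? It ends with a reaction energy of -82.0 kcal/mol between the separate, relaxed molecules of the two sides, in electronic energy at ωB97M-V/def2-TZVP//B3LYP-D3(BJ)/def2-SVP in the gas phase.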